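Start with the bonds that have to be made and broken, and read them off the labels in this reaction: `C=C/[CH:9]=[CH:3]\[CH:4]=[CH:1]/[C:7](C)=[O:5]>>C=C[C@H:9]1[CH:3]=[CH:4][CH:1]=[C:7](C)[O:5]1`. As drawn, from left to right, this step is a 6 pi electrocyclic ring closure.

What do you see on the left? You see an open chain with four double bonds in alternation: the vinyl group, then C9-C3, then C4-C1, and at the end of the chain the carbonyl group, C7-O5. And on the right? You see a ring of six atoms: C9, C3, C4, C1, C7 and O5.

Which bond is new? C9-O5 forms, joining the carbon C9 to the carbonyl oxygen O5. What has to be broken outright? Nothing does: every atom of the chain stays bonded to its neighbours. The rest is a shift of double bonds along the chain. C9-C3 drops to a single bond. C3-C4 rises to a double bond. C4-C1 drops to a single bond. C1-C7 rises to a double bond. C7-O5 drops to a single bond, so the ketone oxygen becomes the ring's ether oxygen, bonded to both C7 and C9. That gives you six bonds on your list: one that forms and five that change order.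

Now, what sits on the reacting atoms? C9 carries a vinyl group and one hydrogen. C3, C4 and C1 each carry one hydrogen. C7 carries a methyl group. O5 carries no substituent: in the reactant it is bonded to C7 alone.

And what becomes of those groups? The vinyl group stays a vinyl group, now attached to the ring at C9. The methyl group stays on C7, next to the ring oxygen. In the product, C9 is a saturated ring carbon with four different neighbours: hydrogen, the vinyl group, C3 and O5. The structure is drawn with one configuration at that centre. The ring's two double bonds are C3-C4 and C1-C7, joined by the single bond C4-C1.

At B3LYP-D3(BJ)/def2-SVP in the gas phase: electronic energies, counted from the minimum at the reactant end of the path; a bond's progress is the share made of its change in Wiberg bond order between the path's two ends. This step's barrier is 17.8 kcal/mol and its reaction energy -1.4 kcal/mol. The saddle point has C9-O5 at 1.98 Å (bond order 0.37). The forming bond has come 40% of its way at the saddle point; the 174 steps of its class computed alike show a median of 40%, eight of ten between 37% and 41%: this step lies at that median. These steps split at their median reaction energy, -22.7 kcal/mol: the more downhill half has its saddle points at a median of 41%, the other half at 39%: 2 points apart, the more downhill half the further along, but step by step the tie is weak (a correlation of -0.45 between reaction energy and progress; short of -0.50): in this class the two halves do not part clearly; this step is of the less downhill half. Beside two other classes computed alike, from the most downhill on, each with its median reaction energy and the median of how far the bonds have come at its saddle points: 166 steps of the kind a 1,3-dipolar cycloaddition of a nitrile ylide to an alkene: -61.9 kcal/mol, 23%; this step's own class, 174 steps: -22.7 kcal/mol, 40%; 49 steps of the kind a loss of carbon monoxide from a pyrrole-2,3-dione to an imidoylketene: +39.7 kcal/mol, 75%. In this step's class the bonds have come within 3 points of the class's median in eight of ten or more of the steps: so much to allow for on a next step of the class. At the more reliable ωB97M-V/def2-TZVP the median reaction energy for the 1,3-dipolar cycloaddition of a nitrile ylide to an alkene would be about -70 kcal/mol in place of -61.9 kcal/mol. At ωB97M-V/def2-TZVP the median reaction energy for the loss of carbon monoxide from a pyrrole-2,3-dione to an imidoylketene would be about +31 kcal/mol in place of +39.7 kcal/mol.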